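Which bonds have to be made and broken when these two molecules react, as in `N#CC[N:2]=[N+:8]=[N-:6].C[Se][CH:5]=[CH2:4]>>C[Se][C@@H:5]1[N:6]=[N:8][N:2](CC#N)[CH2:4]1`?

As drawn, from left to right, this step is a 1,3-dipolar cycloaddition of an azide to an alkene.

The bonds to be made are N2-C4 and N6-C5. Breaking, in the drawing, means the loss of a second bond between two atoms: N2-N8 drops to a single bond, and C4-C5 drops to a single bond.

Now the molecules. The azide `N#CC[N:2]=[N+:8]=[N-:6]` has a chain of three nitrogens running from N2 through N8 to N6. N2 is attached to a methylene group that bears the cyano group, N8 carries the formal positive charge and N6 the formal negative one. The alkene `[CH2:4]=[CH:5][Se]C` has a methylene end, C4, and a second carbon, C5, which bears one hydrogen and a selenium atom with a methyl group on it.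

The product `C[Se][C@H:5]1[CH2:4][N:2](CC#N)[N:8]=[N:6]1` is a ring of five atoms, C5, N6, N8, N2 and C4, with a double bond between N6 and N8 and no formal charges. N2 is bonded to N8, C4 and its methylene group, each by a single bond. C5 is a stereocentre, drawn with one configuration.

Every structure stays as optimised in the gas phase; a solvent model changes the energy alone; every barrier here is an electronic energy at B3LYP-D3(BJ)/def2-SVP; a barrier is counted from the separated molecules.

For this step a barrier of 15.4 kcal/mol in a conductor-like polarizable continuum model of acetonitrile stands beside one of 13.6 kcal/mol in the SMD (solvation model based on density) continuum model of acetonitrile: a change of -1.8 kcal/mol.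

Among the steps counted for the class, 647 in all, the shift of the barrier has -1.4 kcal/mol as its median and -1.7 kcal/mol to -1.0 kcal/mol as the span of eight in ten; this step, itself counted, lies below that span.

Should a further step of the class come up, its barrier in the conductor-like model of acetonitrile less 1.4 kcal/mol stands for the one in the SMD model of acetonitrile; the margin on that is 0.4 kcal/mol, the span's greatest distance from the median; the margin takes up the spread of the shift: how near a continuum model comes to a real solvent is another matter.

Worked through for this step, 15.4 kcal/mol less 1.4 kcal/mol equals 14.0 kcal/mol; in the SMD model of acetonitrile the calculation finds 13.6 kcal/mol; the gap, 0.4 kcal/mol, lies inside the margin; with nothing taken off the gap would be 1.8 kcal/mol; a step past the span's end nearer the median may still be inside the margin, which goes by the longer side.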